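The drawn reaction `C[N:4]=[N+:6]=[N-:5].CCC[C:1]#[C:3]C>>CCC[c:1]1[n:4](C)[n:6][n:5][c:3]1C` puts a methyl group on N4, at one end of the azide chain, and no group on N5, at the other end, with N6 between them. Across from these atoms, C1 bears a propyl group and C3 a methyl group, and these two carbons share the triple bond. The step drawn here, read from left to right, is a 1,3-dipolar cycloaddition of an azide to an alkyne. Partner A is `C[N:4]=[N+:6]=[N-:5]`, which bears N4, N5 and N6, and partner B is `C[C:3]#[C:1]CCC`, which bears C1 and C3. Two bonds have to form, N4-C1 and N5-C3, and these join the two molecules. The product is a ring of five atoms, two carbons and three nitrogens. In that ring, N4 keeps its methyl group, C1 its propyl group and C3 its methyl group. For the bonds that change, by bond order is meant the Wiberg bond order in the IAO basis, by charge the IAO charge, at B3LYP-D3(BJ)/def2-SVP.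

From the structures alone, the barrier would be set mainly by the bending of the linear azide and the linear alkyne toward the ring. The forecaster reasoned that charge transfer would give little help with only alkyl groups on the alkyne and a methyl group on the azide. The forecaster mistook N5 for the more nucleophilic end of the azide, which is in fact the substituted N4, and judged N5 to be the less burdened one. The propyl group on C1 beside the methylated N4 should add a little repulsion and delay that bond further. N5-C3 was therefore expected to be the shorter of the two new bonds and the further along.

How long are the two bonds at the saddle point? The optimised structure has N4-C1 at 2.23 Å and N5-C3 at 2.16 Å at the transition state. The forecast of 2.25 Å for N4-C1 is 0.02 Å longer than the calculated value and counts as a hit. The forecast of 2.15 Å for N5-C3 is 0.01 Å shorter than the calculated value and counts as a hit. The two bonds finish with N4-C1 measuring 1.36 Å at the product end of the path and N5-C3 measuring 1.36 Å. How far has each bond come at the saddle point? The structure there shows an N4-C1 bond order of 0.25 at the transition state and an N5-C3 bond order of 0.30. Inside the two partners it has an N4-N6 bond order of 1.47, an N6-N5 bond order of 2.09 and a C1-C3 bond order of 2.47. On average the two forming bonds stand at 21% of their change in bond order, and the transition state is early. The blind forecast that N5-C3 would be further along than N4-C1 at the transition state does not hold: N5-C3 and N4-C1 are about equally far along at the transition state.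

How high is the step? For the energies, what follows is enthalpy at ωB97M-V/def2-TZVP on geometries from B3LYP-D3(BJ)/def2-SVP in the gas phase, with each barrier counted from the separated molecules, wherever nothing else is named. The calculation gives a barrier of 21.7 kcal/mol above the separated molecules, in enthalpy at ωB97M-V/def2-TZVP//B3LYP-D3(BJ)/def2-SVP in the gas phase. The blind forecast of 25.0 kcal/mol for the barrier in enthalpy above the separated molecules at ωB97M-V/def2-TZVP//B3LYP-D3(BJ)/def2-SVP in the gas phase lies 3.3 kcal/mol over the calculated value. What does it cost to bring each partner into its shape at the saddle point? The electronic distortion energy of partner B at B3LYP-D3(BJ)/def2-SVP in the gas phase, 9.4 kcal/mol, is smaller than that of partner A, 19.2 kcal/mol. The 19.2 kcal/mol of electronic energy to distort partner A, the 9.4 kcal/mol of electronic energy to distort partner B and the electronic interaction energy of -12.9 kcal/mol between them add up to the barrier of 15.7 kcal/mol in electronic energy above the separated molecules at B3LYP-D3(BJ)/def2-SVP in the gas phase. Where does the step end? It closes with a -70.9 kcal/mol reaction energy between the separate, relaxed molecules of the two sides, in enthalpy at ωB97M-V/def2-TZVP//B3LYP-D3(BJ)/def2-SVP in the gas phase.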